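Start at the hydroxymethyl end of `c1n2c([n:1][c:6](-[c:9]3[c:7]([O:3]C)ccc[cH:2]3)[c:5]2[cH:4]cc1)-c1ccc(o1)CO`, compound P. That group sits on a furan ring, and the furan is bonded to the carbon between the two nitrogens of a five-membered ring. This ring shares C5 and its second nitrogen with a six-membered ring. Walking on from the furan-bearing carbon, N1 leads to C6, and C6 holds C9 of a benzene ring. Now start at the methyl group of `[n:14]1[c:11]([c:12]2[cH:10]cccc2nc1N1CCN(C)CC1)-[c:17]1[c:13](cc(c[cH:18]1)OC)[O:16]C`, compound Q. It sits on a nitrogen of a piperazine ring, and the opposite piperazine nitrogen is bonded to a carbon between two nitrogens of a six-membered ring. From that carbon, N14 leads to C11, and C11 holds C17 of a benzene ring.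

Which of them has the higher barrier to turning? Behind both geometries and energies stands a neural network potential, OrbMol v2. Both walks end at one bond, C9-C6 in compound P and C11-C17 in compound Q. Each shows a biaryl-type turn through the plane. Around C9-C6 of compound P, C5 belongs to a fused ring, N1 is bare, C7 bears a methoxy group and C2 bears a hydrogen. Of the four atoms beside the axis of compound Q, C12 belongs to a fused ring, N14 is bare, C13 bears a methoxy group and C18 bears a hydrogen. The two sets of neighbours correspond atom for atom. What differs at the moving part is the ring holding the bond: C6 stands in a five-membered ring, C11 in a six-membered ring. The molecules differ in more than the groups next to the axis. Compound P has its furan arm, while compound Q has its piperazine arm and a further methoxy group, opposite C17 on the benzene ring.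

Follow compound P through the turn first. In the flat form of compound P C7 lines up with N1, and C2 with C5. The angle between the two ring planes of compound P is about 55° before the turn, 0° in the transition state and about 55° after the turn. The dihedral angle C7-C9-C6-C5 of compound P measures 180° in the transition structure. Where C7 of compound P passes N1, O3···N1 closes to 2.62 Å at the transition state. Where C2 of compound P passes C5, the nearest approach is H2···H4 at 1.79 Å. Gas-phase electronic energy is meant, counted from the starting minimum. The turn of this molecule meets a barrier of 5.9 kcal/mol for compound P. One starting conformer of each molecule was followed. End minus start of compound P comes to 0.0 kcal/mol, and the two count as level. The potential approximates ωB97M-V in def2-TZVPD.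

Now take compound Q through the same three points. At the transition state C12 of compound Q faces C18 and N14 faces C13. The twist of one ring against the other of compound Q goes from about 65° before the turn to 12° at the saddle and to about 65° after the turn. At the transition state the torsion angle C12-C11-C17-C13 of compound Q comes to 165°. Where C12 of compound Q passes C18, H10···H18 closes to 1.65 Å in the transition structure. Where N14 of compound Q passes C13, the nearest approach is N14···O16 at 2.53 Å. Its turn passes through a saddle point 13.9 kcal/mol above the start for compound Q. End minus start of compound Q is 0.0 kcal/mol, too little to call one the lower. A single saddle point was located per molecule, and others may exist. Now set the two climbs side by side for your answer. Compound Q has the higher barrier, 8.0 kcal/mol above that of compound P.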